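`N#C/[CH:8]=[CH:7]/[CH:6]=[CH2:2].CC[CH:3]=[S:5]`

Six atoms make up the ring in which the bonds change at the transition state: C2, C6, C7 and C8 of the diene `N#C/[CH:8]=[CH:7]/[CH:6]=[CH2:2]`, with C3 and S5 of the dienophile `CC[CH:3]=[S:5]`. C8 carries the cyano group, C2 is the methylene end, and C3 carries the ethyl group. One of the paths, written out: `N#C/[CH:8]=[CH:7]/[CH:6]=[CH2:2].CC[CH:3]=[S:5]>>CC[C@H:3]1[CH2:2][CH:6]=[CH:7][C@H:8](C#N)[S:5]1`.

Two bonds form in every path, and the atoms can pair up in two ways. S5 can go to C8 while C3 goes to C2, so C8-S5 and C2-C3 form. Or S5 can go to C2 while C3 goes to C8, so C2-S5 and C8-C3 form. Each pairing comes in an exo and an endo form, named for the ethyl group, which gives four paths. With sulfur on C8 there are exo sulfur at more-substituted end, ending in `CC[C@H:3]1[CH2:2][CH:6]=[CH:7][C@H:8](C#N)[S:5]1`, and endo sulfur at more-substituted end, ending in `CC[C@@H:3]1[CH2:2][CH:6]=[CH:7][C@H:8](C#N)[S:5]1`. With sulfur on C2 there are endo sulfur at less-substituted end, ending in `CC[C@H:3]1[S:5][CH2:2][CH:6]=[CH:7][C@H:8]1C#N`, and exo sulfur at less-substituted end, ending in `CC[C@@H:3]1[S:5][CH2:2][CH:6]=[CH:7][C@H:8]1C#N`. Whatever the pairing, C3-S5 drops to a single bond, C2-C6 drops to a single bond, C7-C8 drops to a single bond, and C6-C7 rises to a double bond.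

So what is open? How far has each new bond come at each transition state? How high is each barrier? Does the pairing of the atoms, or the exo and endo label, go with the barrier? Is one of the four clear of the others?

Note to self for the bond changes: bond orders are Wiberg bond orders in the IAO basis, at B3LYP-D3(BJ)/def2-SVP.

Take the exo sulfur at more-substituted end path, with S5 going to C8. Here C2-C3 has made 35% of its change in bond order at the transition state of the exo sulfur at more-substituted end path, and C8-S5 has made 29% of its change in bond order. The endo sulfur at less-substituted end path pairs the atoms the other way, with S5 going to C2. In its optimised structure, C8-C3 has made 33% of its change in bond order at the transition state of the endo sulfur at less-substituted end path, and C2-S5 has made 35% of its change in bond order. Back to sulfur on C8, now in the endo form: the calculation finds that C2-C3 has made 36% of its change in bond order at the transition state of the endo sulfur at more-substituted end path, and C8-S5 has made 26% of its change in bond order. That leaves the exo form with sulfur on C2, where C8-C3 has made 28% of its change in bond order at the transition state of the exo sulfur at less-substituted end path, and C2-S5 has made 43% of its change in bond order.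

Now the heights. Note to self again: unless the sentence names something else, read every energy as electronic energy at ωB97M-V/def2-TZVP on geometries from B3LYP-D3(BJ)/def2-SVP in the gas phase and every barrier as measured from the separated molecules. In the calculation, in rising order of the barrier in electronic energy above the separated molecules at ωB97M-V/def2-TZVP//B3LYP-D3(BJ)/def2-SVP in the gas phase: the exo sulfur at less-substituted end path, 9.9 kcal/mol, and the endo sulfur at less-substituted end path, 10.1 kcal/mol, about the same; the endo sulfur at more-substituted end path, 12.2 kcal/mol, and the exo sulfur at more-substituted end path, 12.7 kcal/mol, about the same.

Pair by pair, then. For the two paths with sulfur on C2, the barrier in electronic energy above the separated molecules at ωB97M-V/def2-TZVP//B3LYP-D3(BJ)/def2-SVP in the gas phase of the endo sulfur at less-substituted end path and that of the exo sulfur at less-substituted end path lie 0.2 kcal/mol apart, which counts as about the same. The exo sulfur at less-substituted end path and the endo sulfur at less-substituted end path lie too close to name a winner. Comparing the two exo paths, the barrier in electronic energy above the separated molecules at ωB97M-V/def2-TZVP//B3LYP-D3(BJ)/def2-SVP in the gas phase of the exo sulfur at more-substituted end path lies 2.8 kcal/mol above that of the exo sulfur at less-substituted end path. Then the endo path with sulfur on C8: the barrier in electronic energy above the separated molecules at ωB97M-V/def2-TZVP//B3LYP-D3(BJ)/def2-SVP in the gas phase of the endo sulfur at more-substituted end path lies 2.3 kcal/mol above that of the exo sulfur at less-substituted end path.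

How evenly do the two new bonds go along at each saddle point? In rising order of the synchronicity at the transition state: the exo sulfur at less-substituted end path, 0.78; the endo sulfur at more-substituted end path, 0.84; the exo sulfur at more-substituted end path, 0.91; the endo sulfur at less-substituted end path, 0.97. Looking at one endo path by itself, at the transition state of the endo sulfur at less-substituted end path, C2-S5 and C8-C3 are about equally far along. And where on the way from reactants to products do the saddle points sit? The transition state is early in all four paths.

Now the reaction energies. At the product side, in rising order of the reaction energy in electronic energy between the separate, relaxed molecules of the two sides at ωB97M-V/def2-TZVP//B3LYP-D3(BJ)/def2-SVP in the gas phase: the exo sulfur at less-substituted end path, -41.0 kcal/mol, and the endo sulfur at less-substituted end path, -40.5 kcal/mol, about the same; the exo sulfur at more-substituted end path, -39.4 kcal/mol, and the endo sulfur at more-substituted end path, -39.1 kcal/mol, about the same. Does the reaction energy go along with the barrier here? Among the four paths, in every pair that differs in both, the lower barrier in electronic energy above the separated molecules at ωB97M-V/def2-TZVP//B3LYP-D3(BJ)/def2-SVP in the gas phase goes with the lower reaction energy between the separate, relaxed molecules of the two sides.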